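What exactly changes in this step, atom by atom, when the two molecules join? Start with the groups on the reacting atoms in `CC(C)[C:6]#[N+:1][O-:3].C[C:5]#[C:9]Br>>CC(C)[c:6]1[n:1][o:3][c:9](Br)[c:5]1C`: an isopropyl group sits on C6, a methyl group on C5 and a bromine atom on C9. The step drawn here, read from left to right, is a 1,3-dipolar cycloaddition of a nitrile oxide to an alkyne. On the left, `CC(C)[C:6]#[N+:1][O-:3]` is the nitrile oxide: C6 is triply bonded to N1, which carries a positive formal charge, and N1 is singly bonded to O3, which carries a negative one. The second molecule, `C[C:5]#[C:9]Br`, is the alkyne, and C5-C9 is its triple bond. On the right stands one molecule, `C[c:5]1[c:6](C(C)C)[n:1][o:3][c:9]1Br`, an isoxazole, whose ring has five atoms: C6, N1, O3, C9 and C5 in that order. Two bonds are new there: C6-C5 joins the carbon of the nitrile oxide to the methyl-bearing alkyne carbon, and O3-C9 joins the oxygen to the bromine-bearing one. No pair of bonded atoms comes apart. Written with alternating bonds, the ring has double bonds at C6-N1 and C5-C9, where each was triple on the left. The formal charges of the left side are absent from the product. A reaction energy is the difference between the separate, relaxed molecules of the two sides; the energies are electronic, in the gas phase; the geometries come from B3LYP-D3(BJ)/def2-SVP and stay the same at both levels. At B3LYP-D3(BJ)/def2-SVP this step's reaction energy is -81.5 kcal/mol; at B3LYP-D3(BJ)/def2-TZVP it is -76.1 kcal/mol; that is a shift of +5.4 kcal/mol. Over 231 counted steps of this class, the shift has a median of +6.5 kcal/mol, eight of ten from +5.4 kcal/mol to +7.7 kcal/mol; this step, one of those counted, lies at the lower end of that span. On a further step of the class, the reaction energy at B3LYP-D3(BJ)/def2-TZVP is estimated as the one at B3LYP-D3(BJ)/def2-SVP plus 6.5 kcal/mol; the margin is 1.2 kcal/mol, that span's farthest reach from its median; such a margin covers the move from one level to the other and says nothing of the error left at the second. This step by the rule: -81.5 kcal/mol plus 6.5 kcal/mol comes to -75.0 kcal/mol, against -76.1 kcal/mol at B3LYP-D3(BJ)/def2-TZVP; the difference, 1.1 kcal/mol, is inside the margin.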